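`c1([CH2:1][N:2]([C@@H:5](C(=O)NC2CCCC2)c2ccccc2F)[C:6](=[O:4])[C:3]#C)ccco1`

The bond that turns is C6-N2, which joins the carbonyl carbon to the amide nitrogen. Here is the whole molecule: `c1([CH2:1][N:2]([C@@H:5](C(=O)NC2CCCC2)c2ccccc2F)[C:6](=[O:4])[C:3]#C)ccco1`. No bond forms or breaks: this is a rotation about the bond from carbon to nitrogen in a tertiary amide. Now read what sits on each end of that bond. C6 carries the carbonyl oxygen O4 and C3, the inner carbon of an ethynyl group. N2 carries C1, a methylene leading to a furan ring, and C5, a methine bearing a fluorophenyl ring and a cyclopentyl amide. Both energies and geometries stem from the neural network potential OrbMol v2. The drawing shows start and end alike, and it leaves you with questions. Which groups on N2 change sides? C5 and C1 trade places: C5 is on the side of O4 in the form it leaves, C1 in the form it reaches. How does the turn run, torsion by torsion? The torsion angle O4-C6-N2-C1 moves from about 170° in the form it leaves to 65° at the transition state and to about 0° in the form it reaches. At the saddle point the torsion O4-C6-N2-C5 comes to -80°; it is about -5° in the form it leaves and about 175° in the form it reaches. Picture the halfway point. At the saddle point both groups on N2 lean toward O4, one on each face of the carbonyl plane. Does the turning bond stretch on the way? C6-N2 goes from 1.37 Å in the form it leaves to 1.42 Å at the saddle and to 1.37 Å in the form it reaches. Does the nitrogen fold? At the transition state the sum of the three bond angles at N2 comes to about 350°; it is 360° in the form it leaves and 359° in the form it reaches. And what happens to the other bonds at C6? At the transition state C6-O4 stands at 1.20 Å; it is 1.22 Å in the form it leaves and 1.21 Å in the form it reaches. At the saddle point C6-C3 stands at 1.45 Å; it is 1.46 Å in the form it leaves and 1.47 Å in the form it reaches. The potential approximates ωB97M-V in def2-TZVPD. Now for the question you have been waiting on: what does the passage cost? Gas-phase electronic energy is meant, counted from the starting minimum. The path crosses a saddle point 20.6 kcal/mol above the start. One initial conformer stands behind the barrier. Which form ends up lower? End minus start is 0.5 kcal/mol, too little to call one the lower. Keep a limit of this walk in mind as well. Only one of the two ways over the top was calculated.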